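`O=[c:4]1[o:9][c:7](C(F)F)[n:1][s:5]1>>O=[C:4]=[O:9].FC(F)[C:7]#[N+:1][S-:5]`

`O=[c:4]1[o:9][c:7](-c2ccc(Cl)cc2)[n:1][s:5]1>>O=[C:4]=[O:9].Clc1ccc([C:7]#[N+:1][S-:5])cc1`

One class holds both reactions shown: taken from left to right as drawn, either one is a loss of carbon dioxide from a 1,3,4-oxathiazol-2-one to a nitrile sulfide.

The difluoromethyl member and the 4-chlorophenyl member have the same left-hand side apart from one group: a single molecule, a five-membered ring of C4, O9, C7, N1 and S5, closed by the bond from S5 back to C4, with a carbonyl oxygen on C4. The right-hand side of each holds two molecules: carbon dioxide, made up of C4, O9 and the carbonyl oxygen, and an open chain of C7, N1 and S5. Two ring bonds are gone on the right, C7-O9 and S5-C4. C4-O9 rises to a double bond. C7-N1 is drawn as a triple bond on the right, with a formal positive charge on N1 and a formal negative charge on S5, the end atom of the chain. The one group that changes is the substituent on C7: difluoromethyl in one member, 4-chlorophenyl in the other. C7 is an atom whose bonds change, and the group sits directly on it on both sides, in the ring on the left and in the chain on the right. The two fluorines stand on the carbon next to C7; the chlorine stands on the benzene ring carbon opposite the one bonded to C7.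

Two reaction energies within 1.0 kcal/mol of each other are too close to call; otherwise the more negative one is named as the lower; for both members the reaction energy is taken between the separate, relaxed molecules of the two sides, right-hand side less left-hand side; the reaction energies compared come from the single level B3LYP-D3(BJ)/def2-SVP, for the gas phase; neither kind of energy has structures of its own: structures and harmonic frequencies are those of B3LYP-D3(BJ)/def2-SVP; each free energy is that of ideal gases at 1 atm and 298.15 K; two product molecules have more free motion than the one reactant had, and only the free energy counts that gain of entropy.

Taken in electronic energy, the reaction energy is 17.0 kcal/mol in the difluoromethyl member's case and 14.8 kcal/mol in the 4-chlorophenyl member's; the 4-chlorophenyl member's reaction energy is the lower of the two, by 2.2 kcal/mol.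

In free energy, 2.6 kcal/mol is computed as the reaction energy of the difluoromethyl member, 1.1 kcal/mol as that of the 4-chlorophenyl member; the difference comes to 1.5 kcal/mol, and the lower value belongs to the 4-chlorophenyl member.

The difference, the 4-chlorophenyl member's reaction energy less the difluoromethyl member's, is itself a reaction energy: that of a formal exchange, the 4-chlorophenyl member's reaction run forwards and the difluoromethyl member's run backwards.

The shifts from electronic energy to free energy are -14.4 kcal/mol (the difluoromethyl member) and -13.7 kcal/mol (the 4-chlorophenyl member); the difference was -2.2 kcal/mol and becomes -1.5 kcal/mol: a change of 0.7 kcal/mol.

The count for this class covers 189 pairs built from 157 reactions: this change of the kind of energy shifts a reaction energy by 14.0 kcal/mol and the difference within a pair by 0.2 kcal/mol, median sizes; in eight pairs out of ten the difference changes by at most 0.5 kcal/mol; a lower member can be named in electronic energy in 50 pairs: in free energy the same member is lower in 43, the other in none, and the call is too close in 7; that count includes this pair.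

For a pair of the class that was not counted, estimate the difference in free energy by the one in electronic energy; eight times out of ten the two lie within 0.5 kcal/mol; the lower member stays the lower in 43 of 50 pairs that can be ranked; single reaction energies are shifted at least twice as much, 14.0 kcal/mol against 0.2 kcal/mol in the median; what is measured is the change of the kind of energy, not the error of the harmonic treatment.

In this pair the difference changes by 0.7 kcal/mol, outside the rule's 0.5 kcal/mol; and the 4-chlorophenyl member keeps the lower reaction energy from electronic energy to free energy.

How often such an estimate holds was counted on some computed cases of the class; for further cases it may hold less often.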